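Question: for the cycloaddition `F/[CH:5]=[CH:8]/[CH:6]=[CH2:9].O=C/[CH:2]=[CH:7]/Cl>>O=C[C@H:2]1[C@H:5](F)[CH:8]=[CH:6][CH2:9][C@@H:7]1Cl`, how does the computed barrier depend on the level at which the energy is evaluated once the geometries are fixed?

Answer. Start from the structures as drawn. The diene `F/[CH:5]=[CH:8]/[CH:6]=[CH2:9]` carries a fluorine on C5, one end of its four-carbon chain; the other end, C9, is an unsubstituted methylene carbon. The second molecule, `O=C/[CH:2]=[CH:7]/Cl`, has a single carbon-carbon double bond, C7-C2, with the aldehyde group on C2 and a chlorine on C7. In the product `O=C[C@H:2]1[C@H:5](F)[CH:8]=[CH:6][CH2:9][C@@H:7]1Cl`, C5 is joined to C2 and C9 to C7, so the fluorine-bearing carbon ends up next to the carbon with the aldehyde group, and the methylene carbon next to the chlorine-bearing one.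

Two bonds form: C9-C7 and C5-C2. The bonds C9-C6, C8-C5 and C7-C2 each drop to a single bond. The bond C6-C8 rises to a double bond. At the saddle point the reacting atoms form a ring of six atoms; the arrangement is exo and the diene is s-cis. The saddle point and the minima on both sides were optimised at B3LYP-D3(BJ)/def2-SVP in the gas phase, and every other level enters as a single point on those structures.

What is open is this. How high is the barrier at the level of the geometries? What does each of the other four levels do to it? And what happens to the reaction energy?

A convention comes before any energy: what follows is electronic energy at B3LYP-D3(BJ)/def2-SVP in the gas phase wherever nothing else is named, with each barrier counted from the separated molecules.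

The shifts are taken in the order of the level names. To begin with the level that keeps the hybrid part of the name and leaves out the added term, going from B3LYP-D3(BJ)/def2-SVP to B3LYP/6-31G(d)//B3LYP-D3(BJ)/def2-SVP, in electronic energy in the gas phase, raises the barrier, counted from the separated molecules, by 9.1 kcal/mol. With that term in place and only the basis set exchanged, going from B3LYP-D3(BJ)/def2-SVP to B3LYP-D3(BJ)/6-31G(d)//B3LYP-D3(BJ)/def2-SVP, in electronic energy in the gas phase, moves the barrier, counted from the separated molecules, by 0.7 kcal/mol, which counts as about the same. Next come the two range-separated levels with the triple-zeta basis set: going from B3LYP-D3(BJ)/def2-SVP to ωB97M-V/def2-TZVP//B3LYP-D3(BJ)/def2-SVP, in electronic energy in the gas phase, raises the barrier, counted from the separated molecules, by 7.3 kcal/mol. For the remaining one, going from B3LYP-D3(BJ)/def2-SVP to ωB97X-D/def2-TZVP//B3LYP-D3(BJ)/def2-SVP, in electronic energy in the gas phase, raises the barrier, counted from the separated molecules, by 8.5 kcal/mol.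

Now the barriers themselves, in the same order: with the saddle point and the minima on both sides kept as optimised at B3LYP-D3(BJ)/def2-SVP, the barrier in electronic energy above the separated molecules in the gas phase comes to 10.8 kcal/mol at B3LYP-D3(BJ)/def2-SVP, 19.9 kcal/mol at B3LYP/6-31G(d), 10.1 kcal/mol at B3LYP-D3(BJ)/6-31G(d), 18.1 kcal/mol at ωB97M-V/def2-TZVP and 19.4 kcal/mol at ωB97X-D/def2-TZVP.

The reaction energies form a separate set. At the level of the geometries the calculation finds a reaction energy of -43.8 kcal/mol in electronic energy between the separate, relaxed molecules of the two sides at B3LYP-D3(BJ)/def2-SVP in the gas phase. The single points then yield a reaction energy of -35.9 kcal/mol in electronic energy between the separate, relaxed molecules of the two sides at B3LYP/6-31G(d)//B3LYP-D3(BJ)/def2-SVP in the gas phase. Beside it stands a reaction energy of -44.3 kcal/mol in electronic energy between the separate, relaxed molecules of the two sides at B3LYP-D3(BJ)/6-31G(d)//B3LYP-D3(BJ)/def2-SVP in the gas phase. The two remaining levels supply a reaction energy of -46.5 kcal/mol in electronic energy between the separate, relaxed molecules of the two sides at ωB97M-V/def2-TZVP//B3LYP-D3(BJ)/def2-SVP in the gas phase and a reaction energy of -43.8 kcal/mol in electronic energy between the separate, relaxed molecules of the two sides at ωB97X-D/def2-TZVP//B3LYP-D3(BJ)/def2-SVP in the gas phase.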